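The bonds to be made and broken carry their atom labels in the reaction `Br[C:7]1=[CH:6][C@@H:2](c2ccccc2)[N:5]=[N:9][CH2:1]1>>Br[C:7](/[CH:6]=[CH:2]\c1ccccc1)=[CH2:1].[N:5]#[N:9]`. As drawn, from left to right, this step is a retro-Diels-Alder loss of dinitrogen from a 3,6-dihydropyridazine to a diene. The reactant is a six-membered ring of C1, N9, N5, C2, C6 and C7, with a double bond between the two nitrogens and another between C6 and C7. C7 bears bromine and C6 bears one hydrogen. C2 is a stereocentre bearing one hydrogen and a phenyl group, and C1 is a methylene carbon. Two bonds break, C2-N5 and C1-N9, and these are the two links that tie the nitrogen pair into the ring. N5 and N9 leave as dinitrogen, in which N9-N5 rises to a triple bond. C2-C6 rises to a double bond and C7-C1 rises to a double bond, while C6-C7 drops to a single bond. The organic product is an open chain of the four carbons C1, C7, C6 and C2, with a methylene end at C1. Across C2-C6, C7 and the phenyl group stand cis as drawn. C2 is no stereocentre in the product. Each barrier stands above the reactant at its lowest located minimum; the geometries are those optimised in the gas phase, and a solvent model enters by single-point energies on them; every barrier here is an electronic energy at B3LYP-D3(BJ)/def2-SVP. For this step the calculation gives a barrier of 9.5 kcal/mol in the gas phase and of 10.6 kcal/mol in a conductor-like polarizable continuum model of toluene; that makes a shift of +1.1 kcal/mol. Taking the 345 counted steps of the class together, the shift of the barrier has +1.0 kcal/mol as its median and +0.5 kcal/mol to +1.2 kcal/mol as the span of eight in ten; this step is one of the counted; it lies within that span. Turning to a further step of this class, the barrier in the conductor-like model of toluene is estimated as the one in the gas phase plus 1.0 kcal/mol, in most cases within 0.5 kcal/mol (so far does the span reach from its median); that margin is on the change of medium alone. This step's barrier by the rule is 9.5 kcal/mol plus 1.0 kcal/mol, which is 10.5 kcal/mol; computed in the conductor-like model of toluene, the barrier is 10.6 kcal/mol, so that 0.1 kcal/mol lies between the two, inside the margin; had nothing been added, 1.1 kcal/mol would lie between the two.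

How often such an estimate holds was counted on some computed cases of the class; for further cases it may hold less often.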